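`C[C@H:3]1N[C-:11](O)[NH+:2]=[N:4]1>>C[C:3]1=[N:4][NH:2][CH:11](O)N1` is the first reaction and `[H]/[O+]=[C-:9]/[C:8](=[C:13]=C)[N:10](C)C>>C=[C:13]([C:8]#[C:9]O)[N:10](C)C` is the second reaction. Of the hydrogen transfer between two carbons of a five-membered ring and the migration of a dimethylamino group along an allene, which has the higher barrier in electronic energy, and what becomes of the gap between the two once it is counted in free energy?

Check the first reaction atom by atom. The reactant is a five-membered ring made of two carbons and three nitrogens. C3 carries a methyl group and the hydrogen H3. One neighbour of C3 is an unlabelled nitrogen with one hydrogen, and that nitrogen leads on to C11. C11 carries a hydroxyl group, has no hydrogen, and is drawn with a formal negative charge. Next to C11 stands N2, which bears one hydrogen and a formal positive charge and is doubly bonded to N4; N4 closes the ring back to C3. The two charges cancel, and the molecule is neutral overall. Count the bonds to hydrogen: three in the methyl group, one at C3, one at each of two nitrogens, one in the hydroxyl group, seven altogether.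

What changes? C3-H3 breaks and C11-H3 forms: the hydrogen leaves one ring carbon and arrives at the other, which is two bonds away through the unlabelled nitrogen. C3-N4 rises to a double bond. The double bond between the two adjacent nitrogens of the reactant is drawn single in the product, and both formal charges are gone. In the product `C[C:3]1=[N:4][NH:2][CH:11](O)N1` C11 holds four single bonds, to the former H3, to the hydroxyl oxygen and to two nitrogens, and the ring is kept.

The second reaction has no ring in either drawing. Its reactant `[H]/[O+]=[C-:9]/[C:8](=[C:13]=C)[N:10](C)C` is an open chain. C9 is drawn with a formal negative charge and a double bond to an oxygen that bears a hydrogen and the formal positive charge. C9 is singly bonded to C8. C8 bears the dimethylamino group through N10 and opens an allene: a double bond to C13, and from C13 a second double bond to a terminal methylene group. Bonds to hydrogen: one at oxygen, two in the methylene group, six in the two methyl groups, nine altogether, and none of them touches a labelled atom.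

N10-C8 breaks and N10-C13 forms: the amino nitrogen steps from one allene carbon to its neighbour. C13-C8 drops to a single bond. C9-C8 gains triple-bond character, single in the drawing of the reactant and triple in that of the product. The oxygen ends as a plain hydroxyl group on C9, and the charges are gone here too. At the saddle point N10, C8 and C13 form a ring of three, with C9 outside it. The product `C=[C:13]([C:8]#[C:9]O)[N:10](C)C` has the amino group and the terminal methylene group both on C13, and a hydroxy-substituted alkyne on the same carbon.

Alike, read off the drawings: each reactant is neutral with a separated pair of formal charges, each has a hydroxyl oxygen on the carbon that starts negative, each product is drawn without charges, and in each one group travels while the skeleton stays in one piece. Unalike: one is cyclic with three nitrogens and the other is an open chain with one; the traveller is a single hydrogen atom in one and a nitrogen with two methyl groups in the other; the destination is two bonds away in one and next door in the other; and there is much else besides. Stated exactly, in the first reaction a hydrogen is among the atoms whose bonds form or break, in the second reaction none is; both start from one molecule and end as one.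

The level is ωB97M-V/def2-TZVP on geometries from B3LYP-D3(BJ)/def2-SVP in the gas phase throughout; each barrier is counted from the minimum at the reactant end of the path. Temperature 298.15 K; zero-point and thermal terms from a frequency calculation at B3LYP-D3(BJ)/def2-SVP. The first reaction's barrier in kcal/mol: electronic energy 28.9; with zero-point energy 26.4; enthalpy 26.1; free energy (harmonic, 1 atm) 26.7; free energy (low modes after Grimme, 1 M) 26.7. For the second reaction, in kcal/mol: 30.0 in electronic energy, 28.9 with zero-point energy, 28.7 as an enthalpy, 29.4 as a free energy (harmonic, 1 atm), 29.1 as a free energy (low modes after Grimme, 1 M). From 1 atm to 1 M neither free-energy barrier moves: in each reaction one species becomes one saddle point. Apart from the standard state, the last step moves the first reaction's barrier by about -0.1 and the second's by about -0.3 kcal/mol: the low modes' treatment after Grimme.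

Set the hydrogen transfer in the ring beside the migration of the dimethylamino group, and the calculation finds that in electronic energy the second reaction's barrier is the higher by 1.1 kcal/mol, in free energy (low modes after Grimme, 1 M) by 2.4 kcal/mol: the gap has grown by 1.3 kcal/mol. Where a hydrogen changes carbons in one drawing and a nitrogen changes carbons in the other, the computed result is that adding zero-point energy moves the first reaction's barrier by -2.5 and the second reaction's by -1.1 kcal/mol: the first reaction's step is the lower by 1.4 kcal/mol. C3-H3 is the bond to hydrogen that breaks, and in the computed spectra above 2,500 cm-1 the first reaction has seven modes in the reactant and six at the saddle point, the second nine and nine; in both the first count equals the number of bonds to hydrogen atoms. Sorted at the same line in the spectrum, the modes above 2,500 cm-1 move the first reaction's barrier by -3.7 and the second's by +0.4 kcal/mol: the first reaction's part is the lower by 4.1 kcal/mol; all other modes together move the first's by +1.2 and the second's by -1.5 kcal/mol. The zero-point step is the lower where a hydrogen is among the atoms whose bonds form or break, as in 79 of 100 pairs of this kind. In the first reaction the bond to hydrogen that is being broken has lost its stiff stretch at the saddle point: that motion has become the way over the barrier; half a quantum of a stretch near 3,000 cm-1, some 4 kcal/mol, is no longer there to be paid. Hydrogen transfers from carbon to carbon within one molecule are many in the calculations, and among them -2.5 kcal/mol is the first reaction's zero-point step; the 830 reactions from one molecule, where a hydrogen goes from carbon to carbon, have a median of -3.7, with the first tenth at -5.2 and the last at -2.7 kcal/mol: it lies above the last. For the nitrogen migration through its ring of three, -1.1 kcal/mol is the second reaction's zero-point step; the 665 reactions from one molecule with no hydrogen among the atoms whose bonds form or break, whose changing bonds close a ring of three, have a median of -1.8, with the first tenth at -2.6 and the last at -1.0 kcal/mol: it lies between the two tenths.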